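What does the step `O=[S:1]1(=O)[CH2:4][CH:9]=[CH:6][CH:8]=[C:10](Oc2ccccc2)[CH2:5]1>>O=[S:1]=O.c1ccc(O[C:10](/[CH:8]=[CH:6]\[CH:9]=[CH2:4])=[CH2:5])cc1` do to its bonds, and what barrier does the calculation give for it? C4-S1 and C5-S1 have to break, C4-C9, C6-C8 and C10-C5 each rise to a double bond, and C9-C6 and C8-C10 each drop to a single bond. As drawn, from left to right, this step is a cheletropic loss of sulfur dioxide from a 2,7-dihydrothiepine 1,1-dioxide to a hexa-1,3,5-triene whose middle double bond is cis along the chain. The reactant `O=[S:1]1(=O)[CH2:4][CH:9]=[CH:6][CH:8]=[C:10](Oc2ccccc2)[CH2:5]1` is a seven-membered ring made of S1 and six carbons, in the order S1, C4, C9, C6, C8, C10, C5 and back to S1. S1 carries two doubly bonded oxygens, and its two ring neighbours, C4 and C5, are both methylene carbons. The two carbons that part from S1 differ in what lies next to them: C4 is attached to C9, which bears one hydrogen, while C5 is attached to C10, which bears a phenoxy group through its oxygen and has no hydrogen. C6 and C8, the two carbons between C9 and C10, each bear one hydrogen. On the product side, S1 stands free of carbon in `O=S=O`, bonded to its two oxygens alone. The second product, `[CH2:4]=[CH:9]/[CH:6]=[CH:8]\[C:10](=[CH2:5])Oc1ccccc1`, is an open chain with C4 and C5 as its methylene ends, and the phenoxy group now stands on a carbon of a terminal double bond. Both barriers are electronic energies in the gas phase, counted from the reactant at its lowest located minimum, on geometries from B3LYP-D3(BJ)/def2-SVP. Between B3LYP-D3(BJ)/def2-SVP and B3LYP-D3(BJ)/def2-TZVP this step's barrier moves by +5.2 kcal/mol: from 16.5 kcal/mol to 21.7 kcal/mol. Its class, 109 steps computed alike, has a median of +4.9 kcal/mol for that change, with eight of ten from +4.3 kcal/mol to +5.3 kcal/mol: this step lies inside that span. The barrier at B3LYP-D3(BJ)/def2-TZVP of a next step computed alike is estimated by its barrier at B3LYP-D3(BJ)/def2-SVP with the class's median added, give or take 0.6 kcal/mol: in the class itself that held for eight of ten or more of the steps. This step's own two misses: 5.2 kcal/mol with nothing added, 0.3 kcal/mol with the median added (21.4 kcal/mol against 21.7 kcal/mol); the second is within the allowance. This step is one of the 109 steps counted. This step's barrier is better taken from ωB97M-V/def2-TZVP, which on the same geometries gives 33.8 kcal/mol.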